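`O=[N+]([O-])/[CH:1]=[CH:8]/[CH:3]=[CH2:5].FC[CH:6]=[O:9]`

Note to self, start from the drawing. The nitro group sits on C1, at one end of the four-carbon chain; C5, at the other end, is a methylene end; the fluoromethyl group sits on C6, right next to the carbonyl oxygen O9. The step as drawn: `O=[N+]([O-])/[CH:1]=[CH:8]/[CH:3]=[CH2:5].FC[CH:6]=[O:9]>>O=[N+]([O-])[C@@H:1]1[CH:8]=[CH:3][CH2:5][O:9][C@H:6]1CF`. As drawn, from left to right, this step is a hetero-Diels-Alder reaction of a diene with a heterodienophile.

Reading across the arrow, two bonds form, C1-C6 and C5-O9, and a six-membered ring closes with the oxygen in it. C1-C8 drops to a single bond, C3-C5 drops to a single bond, C6-O9 drops to a single bond, and C8-C3 rises to a double bond. The nitro group and the fluoromethyl group now stand on neighbouring ring carbons, C1 and C6.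

The transition state is exo, and at the saddle point the reacting atoms form a ring of six atoms. That saddle point and the minima on both sides were optimised at B3LYP-D3(BJ)/def2-SVP in the gas phase. Every other level here is a single point on those geometries. How high is the barrier at each level? What does the whole step come to at each? And how far does each barrier stand from the one at the geometry's own level?

For bookkeeping, unless something else is named, barriers are counted from the separated molecules and given in electronic energy, in the gas phase, at B3LYP-D3(BJ)/def2-SVP. The geometry's own level starts the list with a barrier that comes to 14.5 kcal/mol above the separated molecules, in electronic energy at B3LYP-D3(BJ)/def2-SVP in the gas phase. The first single point brings a barrier that comes to 22.6 kcal/mol above the separated molecules, in electronic energy at B3LYP/6-31G(d)//B3LYP-D3(BJ)/def2-SVP in the gas phase. The second comes with a barrier that comes to 16.7 kcal/mol above the separated molecules, in electronic energy at M06-2X/6-31G(d)//B3LYP-D3(BJ)/def2-SVP in the gas phase. Two single points then carry one name on two basis sets, and the first of the pair shows a barrier that comes to 22.9 kcal/mol above the separated molecules, in electronic energy at ωB97X-D/6-311+G(d,p)//B3LYP-D3(BJ)/def2-SVP in the gas phase. The other of the pair shows a barrier that comes to 24.6 kcal/mol above the separated molecules, in electronic energy at ωB97X-D/def2-TZVP//B3LYP-D3(BJ)/def2-SVP in the gas phase. The last single point has a barrier that comes to 22.3 kcal/mol above the separated molecules, in electronic energy at ωB97M-V/def2-TZVP//B3LYP-D3(BJ)/def2-SVP in the gas phase.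

Now the reaction energies, in the same order. The geometry's own level has a -27.3 kcal/mol reaction energy between the separate, relaxed molecules of the two sides, in electronic energy at B3LYP-D3(BJ)/def2-SVP in the gas phase. The first single point brings a -19.0 kcal/mol reaction energy between the separate, relaxed molecules of the two sides, in electronic energy at B3LYP/6-31G(d)//B3LYP-D3(BJ)/def2-SVP in the gas phase. The second comes with a -33.7 kcal/mol reaction energy between the separate, relaxed molecules of the two sides, in electronic energy at M06-2X/6-31G(d)//B3LYP-D3(BJ)/def2-SVP in the gas phase. The pair with one name shows a -26.0 kcal/mol reaction energy between the separate, relaxed molecules of the two sides, in electronic energy at ωB97X-D/6-311+G(d,p)//B3LYP-D3(BJ)/def2-SVP in the gas phase, and then a -24.7 kcal/mol reaction energy between the separate, relaxed molecules of the two sides, in electronic energy at ωB97X-D/def2-TZVP//B3LYP-D3(BJ)/def2-SVP in the gas phase. The last single point has a -27.4 kcal/mol reaction energy between the separate, relaxed molecules of the two sides, in electronic energy at ωB97M-V/def2-TZVP//B3LYP-D3(BJ)/def2-SVP in the gas phase.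

Back to the barriers, each against the geometry's own level, again in that order. For the first single point, in electronic energy in the gas phase, the change from B3LYP-D3(BJ)/def2-SVP to B3LYP/6-31G(d)//B3LYP-D3(BJ)/def2-SVP raises the barrier, counted from the separated molecules, by 8.1 kcal/mol. For the second, in electronic energy in the gas phase, the change from B3LYP-D3(BJ)/def2-SVP to M06-2X/6-31G(d)//B3LYP-D3(BJ)/def2-SVP raises the barrier, counted from the separated molecules, by 2.2 kcal/mol. For the first of the pair, in electronic energy in the gas phase, the change from B3LYP-D3(BJ)/def2-SVP to ωB97X-D/6-311+G(d,p)//B3LYP-D3(BJ)/def2-SVP raises the barrier, counted from the separated molecules, by 8.4 kcal/mol. For the other of the pair, in electronic energy in the gas phase, the change from B3LYP-D3(BJ)/def2-SVP to ωB97X-D/def2-TZVP//B3LYP-D3(BJ)/def2-SVP raises the barrier, counted from the separated molecules, by 10.1 kcal/mol. For the last single point, in electronic energy in the gas phase, the change from B3LYP-D3(BJ)/def2-SVP to ωB97M-V/def2-TZVP//B3LYP-D3(BJ)/def2-SVP raises the barrier, counted from the separated molecules, by 7.8 kcal/mol.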